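Start with what sits on the reacting atoms in the reaction as drawn: `C[N+:1](=[CH2:10])[CH-:4][C:9]1=[C:7]([CH3:8])CCCC1>>C[N:1]([CH3:10])/[CH:4]=[C:9]1/CCCC[C:7]1=[CH2:8]`. What does C10 carry? It is a methylene carbon, double-bonded to N1, and N1 holds the formal plus charge and a methyl group. Next to N1 stands C4, a carbon with one hydrogen and the formal minus charge, and C4 is joined to C9 of a six-membered ring. C9 is double-bonded to its ring neighbour C7, and C7 bears the methyl carbon C8, which holds H8.

As drawn, from left to right, this step is a [1,6] shift of hydrogen from a methyl group, cis to the dipole on the far carbon of the vinyl group, to the methylene end of a vinyl azomethine ylide, giving an N-methyl-1-aminodiene.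

Which bonds change? H8-C8 breaks and H8-C10 forms. C7-C9 drops to a single bond, C9-C4 rises to a double bond, C8-C7 rises to a double bond, and N1-C10 drops to a single bond. What does each atom bear in the product? C10 is a second methyl group on a neutral N1, C8 is a methylene end on C7, and C4 carries the nitrogen and one hydrogen, with no formal charge left.

Barriers from the reactant at its lowest located minimum, in electronic energy, in the gas phase, on geometries optimised at B3LYP-D3(BJ)/def2-SVP. 7.6 kcal/mol at B3LYP-D3(BJ)/def2-SVP, 10.0 kcal/mol at B3LYP-D3(BJ)/def2-TZVP: this step's barrier moves by +2.4 kcal/mol between the two. In its class the 127 steps computed alike have a median move of +2.2 kcal/mol; the middle eight tenths reach from +1.8 kcal/mol to +2.5 kcal/mol: this step lies inside that span. For a next step of this class computed alike, add the class's median to its barrier at B3LYP-D3(BJ)/def2-SVP and allow 0.4 kcal/mol either way for the barrier at B3LYP-D3(BJ)/def2-TZVP: in the class itself that held for eight of ten or more of the steps. With nothing added this step's barriers at B3LYP-D3(BJ)/def2-SVP and at B3LYP-D3(BJ)/def2-TZVP lie 2.4 kcal/mol apart; once the median is added the distance is 0.2 kcal/mol (the sum: 9.8 kcal/mol): within the allowance. This step is itself among the 127 steps counted.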